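`c1coc(/[CH:6]=[CH:5]/[CH:4]=[CH2:2])c1.N#C/[CH:3]=[CH:1]/Cl`

Put yourself in the forecaster's seat, with nothing but two drawn molecules before you. The forecaster thought at once of a cycloaddition between a diene and an alkene. It reasoned, probably mistakenly, that the furyl group made C6 the end of the diene with the greatest weight in the highest occupied orbital; that end is more likely the unsubstituted one, C2. The forecaster mistook C3, the carbon with the cyano group, for the stronger electrophilic centre of the alkene, which is in fact the far carbon, C1. To the forecaster, a pairing of C6 with C1 was the poorer electronic match, and the barrier was expected to reflect that mismatch as well as the limited activation of the alkene. What about the two new bonds? The forecaster reasoned that C6-C1 joins two carbons that each carry a substituent, so that bond was expected to be the longer and weaker one at the saddle point. C2-C3, at the unsubstituted end of the diene, was expected to be the shorter one. As for position, the forecaster pictured both bonds as still long and guessed an early transition state.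

Now let us name things properly. In what follows, partner A is `[CH2:2]=[CH:4]/[CH:5]=[CH:6]/c1ccco1`, which bears C2, C4, C5 and C6, and partner B is `N#C/[CH:3]=[CH:1]/Cl`, which bears C1 and C3. You can read the bookkeeping off the drawings: C2-C3 forms and C6-C1 forms, C4-C5 rises to a double bond while C2-C4, C5-C6 and C1-C3 drop to single bonds, and the reacting atoms make a ring of six at an exo transition state.

Where do the partners stand when the saddle point is reached? Take the unsubstituted end of partner A. The optimised structure has a C2-C3 distance of 2.22 Å at the transition state. On that distance, the forecast of 2.12 Å for C2-C3 was 0.10 Å too short, which counts as a hit. Then go to the end that carries the furyl ring, where the calculation finds a C6-C1 distance of 2.24 Å. The forecast of 2.32 Å for C6-C1 was 0.08 Å too long, which counts as a hit.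

How far has the bonding itself come? You need a convention before you can answer: bond orders are Wiberg bond orders in the IAO basis and charges are IAO charges, at B3LYP-D3(BJ)/def2-SVP. Measured that way, C2-C3 has covered 38% of the way to its product bond order at the transition state, and C6-C1 has covered 35% of the way to its product bond order. Over the pair, the two forming bonds have made 37% of their change in bond order on average. That brings you to the question of position along the path: the blind forecast that the transition state would be early holds: the transition state is early.

How high is the climb? Again a convention, said once: unless something else is named, an energy here is an electronic energy at ωB97M-V/def2-TZVP on geometries from B3LYP-D3(BJ)/def2-SVP in the gas phase, and a barrier is counted from the separated molecules. At the level of the geometry itself, the partners face a 14.5 kcal/mol barrier in electronic energy above the separated molecules at B3LYP-D3(BJ)/def2-SVP in the gas phase. What is that number made of? The 21.2 kcal/mol of electronic energy to distort partner A, the 13.0 kcal/mol of electronic energy to distort partner B and the electronic interaction energy of -19.7 kcal/mol between them add up to the barrier of 14.5 kcal/mol in electronic energy above the separated molecules at B3LYP-D3(BJ)/def2-SVP in the gas phase. The single-point energy on the same geometry yields a 20.0 kcal/mol barrier in electronic energy above the separated molecules at ωB97M-V/def2-TZVP//B3LYP-D3(BJ)/def2-SVP in the gas phase. Set against this last figure, the blind forecast of 17.5 kcal/mol for the barrier in electronic energy above the separated molecules at ωB97M-V/def2-TZVP//B3LYP-D3(BJ)/def2-SVP in the gas phase was 2.5 kcal/mol too low.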